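Let us begin with what the board shows. We have the diene `O=[N+]([O-])/[CH:1]=[CH:8]/[CH:4]=[CH2:7]`, a chain of four carbons, C1, C8, C4 and C7, with the nitro group on C1 and a methylene end at C7. Across from it stands the aldehyde `CN(C)C(=O)C[CH:6]=[O:9]`, with its carbonyl carbon C6 and its carbonyl oxygen O9. A methylene hangs on C6, and that methylene carries the dimethylcarbamoyl group. In the other member, `Fc1c(F)c(F)c(C[CH:6]=[O:9])c(F)c1F`, the same methylene carries a pentafluorophenyl group. That is our one change, and it sits one methylene away from C6, on an atom that gains no bond.

The drawn product `CN(C)C(=O)C[C@H:6]1[CH2:7][CH:4]=[CH:8][C@H:1]([N+](=O)[O-])[O:9]1` has a ring of six atoms. Two bonds form, C7-C6 and C1-O9. C4-C8 rises to a double bond, C7-C4 and C8-C1 drop to a single bond, and C6-O9 drops to a single bond.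

A forecaster looking at these structures would start from the changed group. The forecaster reasoned that the pentafluorophenyl ring would pull electron density from the carbonyl and make C6 a better electrophile. It expected the flat ring to lie against the diene and the nitro group in an attractive contact. The forecaster judged the dimethylcarbamoyl group to have a weaker pull on the aldehyde carbon through the methylene. It expected that group to offer less surface for such a contact. The forecaster concluded that the pentafluorophenyl member would have the lower barrier, and it guessed a size for the gap.

Now we need energies, and here the level is ωB97M-V/def2-TZVP//B3LYP-D3(BJ)/def2-SVP in the gas phase, energies are told in electronic energy and a barrier is measured from the separated molecules, save where something else is named. The blind forecast that the pentafluorophenyl member would have the lower barrier does not hold: the barrier in electronic energy above the separated molecules at ωB97M-V/def2-TZVP//B3LYP-D3(BJ)/def2-SVP in the gas phase for the dimethylcarbamoyl member, 23.2 kcal/mol, is lower than that for the pentafluorophenyl member, 27.4 kcal/mol. On the margin, the blind forecast of 2.0 kcal/mol for the gap by which the pentafluorophenyl member would lie below the other, both barriers taken in electronic energy above the separated molecules at ωB97M-V/def2-TZVP//B3LYP-D3(BJ)/def2-SVP in the gas phase, came out 6.2 kcal/mol too large. From one member to the other, the barrier in electronic energy above the separated molecules at ωB97M-V/def2-TZVP//B3LYP-D3(BJ)/def2-SVP in the gas phase of the pentafluorophenyl member lies 4.2 kcal/mol above that of the dimethylcarbamoyl member.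

Let us go to the transition states. At each one the reacting atoms form a ring of six atoms, exo in both members. Before we read any bond or charge there, note that the charges are IAO charges and the bond orders are of Wiberg's kind, in the IAO basis, at B3LYP-D3(BJ)/def2-SVP. The changed group stands one methylene from C6. The bond to ask about next is C7-C6, and then C1-O9. In the calculation, the two members are about the same in the share of its change in bond order that C7-C6 has made, the share of its change in bond order that C1-O9 has made, the charge on C7, the charge on C1 and the charge on C6, all at the transition state. We also find that the transition state is central in both members. For the oxygen, the optimised structures have O9 with a charge of -0.44 e at the transition state of the dimethylcarbamoyl member and O9 with a charge of -0.42 e at the transition state of the pentafluorophenyl member.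

Where does the step end? In the calculation, the reaction energy in electronic energy between the separate, relaxed molecules of the two sides at ωB97M-V/def2-TZVP//B3LYP-D3(BJ)/def2-SVP in the gas phase for the dimethylcarbamoyl member, -33.3 kcal/mol, and that for the pentafluorophenyl member, -33.4 kcal/mol, are about the same. One more pair of barriers closes the board: the barrier in electronic energy above the separated molecules at B3LYP-D3(BJ)/def2-SVP in the gas phase for the dimethylcarbamoyl member, 16.2 kcal/mol, is lower than that for the pentafluorophenyl member, 20.9 kcal/mol.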